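`C/[CH:3]=[C:6](N)\[C:2](O)=[CH:8]/N`

Student: What does it do to the barrier of this ring closure if the hydrogen on C3 is replaced by a hydroxy group?

Let us read the structures before anything else. The hydrogen member is `C/[CH:3]=[C:6](N)\[C:2](O)=[CH:8]/N`, and it gives `C[CH:3]1[CH:8](N)[C:2](O)=[C:6]1N`. The hydroxy member is `C/[C:3](O)=[C:6](N)\[C:2](O)=[CH:8]/N`, and it gives `C[C@@:3]1(O)[C:6](N)=[C:2](O)[C@@H:8]1N`. In both reactants the chain of reacting atoms runs C3, C6, C2, C8. C3 bears a methyl group, C6 an amino group, C2 a hydroxy group and C8 an amino group. The bond C3-C8 forms, and the product is a ring of four carbon atoms. C2-C8 drops to a single bond, C2-C6 rises to a double bond, and C6-C3 drops to a single bond. The one change sits on C3 itself, an atom that takes part in the new bond.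

Now a forecast made from the structures alone. The forecaster reasoned that a C3 with both a methyl and a hydroxy group would have two substituents to bring past the amino-bearing C8. It thought that a product carbon with four substituents on a small ring would be costly as well. The forecaster argued that the hydroxy group on the double bond would stabilise the reactant by donating into the diene, and that this donation would be gone in the product. The forecaster expected the hydrogen member to have the barrier below the other, by a clear margin.

For the energies a convention is needed: what follows is electronic energy at B3LYP-D3/TZVP in the gas phase wherever nothing else is named, with each barrier counted from the reactant as the data set optimised it on its own. The energies are the RGD1 data set's own, at B3LYP-D3/TZVP; the set assigned each saddle point to its reaction with a trained classifier and reports no path followed from any of them at a DFT level; bond orders and charges are ours, at B3LYP-D3(BJ)/def2-SVP on the data set's geometries. On which member lies below: the blind forecast that the hydrogen member would have the lower barrier does not hold: the barrier in electronic energy at B3LYP-D3/TZVP in the gas phase (above the reactant as the data set optimised it on its own) for the hydroxy member, 36.0 kcal/mol, is lower than that for the hydrogen member, 45.4 kcal/mol. As for the size of the gap, the blind forecast of 3.0 kcal/mol for the gap by which the hydrogen member would lie below the other, both barriers taken in electronic energy at B3LYP-D3/TZVP in the gas phase (above the reactant as the data set optimised it on its own), came out 12.4 kcal/mol too large. Set from one member to the other, the barrier in electronic energy at B3LYP-D3/TZVP in the gas phase (above the reactant as the data set optimised it on its own) of the hydroxy member lies 9.4 kcal/mol below that of the hydrogen member.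

Next, the two saddle points side by side. In each the reacting atoms form a ring of four atoms, and the transition state is central in both members. A word on terms: by bond order is meant the Wiberg bond order in the IAO basis, by charge the IAO charge, at B3LYP-D3(BJ)/def2-SVP on the data set's geometries. The changed group stands on C3. On that atom the calculation finds that the charge on C3 at the transition state of the hydroxy member, 0.20 e, is more positive than that at the transition state of the hydrogen member, -0.20 e. The partner of C3 in the new bond is C8, and there the charge on C8 at the transition state of the hydroxy member, -0.10 e, is more negative than that at the transition state of the hydrogen member, -0.04 e. Between the two sides of the step, the reaction energy in electronic energy at B3LYP-D3/TZVP in the gas phase (between the molecules of the two sides, each as the data set optimised it on its own) for the hydrogen member, 7.6 kcal/mol, is higher than that for the hydroxy member, 6.1 kcal/mol.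

Which charge at the transition state goes with the barrier in this pair?

In this pair the lower barrier in electronic energy at B3LYP-D3/TZVP in the gas phase goes with the more negative charge on C8 at the transition state.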